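The structures as drawn are `NC(=S)c1csc([C@@H]2O[C@H](CO)[C@@H](O)[C@H]2[OH:4])n1.CN(C)c1cc[n+:7]([C:6](C)=O)cc1.CC(C)C(=O)[O-:1]>>C[C:6](=O)[O:4][C@@H]1[C@H](O)[C@@H](CO)O[C@H]1c1nc(C(N)=S)cs1.CC(C)C(=O)[OH:1].CN(C)c1cc[n:7]cc1`. The substrate is built on a five-membered ring holding one oxygen, with a thiazole ring and a hydroxymethyl group on the two carbons beside that oxygen. The thiazole ring carries a thioamide group. O4 is the hydroxyl oxygen on the ring carbon next to the thiazole-bearing carbon, and H4 is its hydrogen; the ring carbon on the other side of O4 bears a further hydroxyl group. C6 is the carbonyl carbon of the acetyl group: it bears a methyl group and is joined to N7 of a pyridinium ring with a formal positive charge. A dimethylamino group stands on the ring carbon opposite N7. O1 is an oxygen of the isobutyrate, which has a formal negative charge.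

In kind, the step is an acyl transfer from an acyl pyridinium ion to an alcohol, with a carboxylate taking the proton. At C6, O4-C6 forms and C6-N7 breaks. At H4, H4-O1 forms and O4-H4 breaks.

In what follows, the bond orders are of Wiberg's kind, computed with GFN2-xTB. How close does O4 stand to C6 in the transition state, and how much of the bond between C6 and N7 remains there? The acetyl dimethylaminopyridinium has C6-N7 of length 1.47 Å in the path's first minimum. The saddle point shows C6-N7 of length 1.52 Å at the transition state and O4-C6 measuring 1.99 Å at the transition state. The two bonds carry a bond order of 0.83 for C6-N7 and a bond order of 0.30 for O4-C6. The optimised product has O4-C6 measuring 1.37 Å in the path's last minimum.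

And where does H4 stand between O4 and O1? The reactant has O4-H4 measuring 1.01 Å in the path's first minimum. The transition state has an O4-H4 distance of 1.35 Å in the transition structure and H4-O1 measuring 1.09 Å in the transition state. The computed values for these two bonds are a bond order of 0.24 for O4-H4 and a bond order of 0.59 for H4-O1. The product has H4-O1 at 0.98 Å in the path's last minimum.

What is the barrier, and where does the step end? For the energies, the scale is gas-phase electronic energy, from the minimum on the reactant side; at the start of the path the molecules form one complex. A neural network potential named OrbMol v2 gave structures and energies. The potential approximates ωB97M-V with def2-TZVPD. Electronic energies were corrected by a small network taught on like steps at the potential's target DFT level. For this step the computation finds an 8.5 kcal/mol barrier. The step closes with a -12.5 kcal/mol reaction energy, between the path's two minima, where the products remain together as one complex. The barrier is counted from a single arrangement and conformer of the partners, and a lower one may exist. The electronic energies include no zero-point energy, while a hydrogen moves in this step. A hydrogen bond that is not drawn joins a hydroxyl hydrogen that stays on its atom to an oxygen (two bonds from O1) at all three points. At the end of this path the pyridine has left the carbon; a shallow tetrahedral adduct on the way is not ruled out at the reference level.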